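What is on the page? `[NH:2]=[CH2:6].O=C(O)[C:3]1([CH3:10])C=[CH:1]1>>O=C(O)[C:3](/C=[CH:1]\[CH2:6][NH2:2])=[CH2:10]` is the first reaction. `C[CH:11]=[C:5](O)O.C=[CH:8][O:4]N>>C=[CH:8][CH:11](C)[C:5](O)(O)[O:4]N` is the second reaction.

I take the first reaction now. The imine is `[NH:2]=[CH2:6]`. C6 is a methylene carbon, doubly bonded to N2, and N2 carries one hydrogen. The cyclopropene is `O=C(O)[C:3]1([CH3:10])C=[CH:1]1`. Its ring has three atoms: C3, C1 and one unlabelled carbon. The ring's double bond joins C1 to the unlabelled carbon. C3 is the saturated ring carbon. It bears a carboxylic acid group and a methyl group. That methyl carbon is C10, and H10 is one of its three hydrogens.

Now the changes, one at a time. C6-C1 forms: the imine carbon joins a ring carbon. N2-H10 forms: the nitrogen picks up a hydrogen from the methyl group. C10-H10 breaks. C3-C1 breaks, so the ring opens. That makes two bonds formed and two broken. Two more bonds change their order. C3-C10 rises to a double bond. C6-N2 drops to a single bond.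

I walk round the reacting atoms: C6 to N2, N2 to H10, H10 to C10, C10 to C3, C3 to C1, C1 back to C6. In the calculation they form a ring of six atoms at the transition state.

I read the product next. It is an open chain. C10 is now a methylene end on C3, and C3 still holds the carboxylic acid group. The unlabelled carbon keeps its double bond to C1. C1 is joined to C6, and C6 carries an amino group: N2 now holds two hydrogens. The three-membered ring is gone, and two carbon-carbon double bonds stand in a row, joined by one single bond.

All barriers here stand at ωB97M-V/def2-TZVP on geometries from B3LYP-D3(BJ)/def2-SVP in the gas phase; each barrier is counted from the separated molecules. A frequency calculation at B3LYP-D3(BJ)/def2-SVP gives the zero-point and thermal terms; the temperature is 298.15 K. For the first reaction, in kcal/mol: 50.0 in electronic energy, 49.5 with zero-point energy, 48.5 as an enthalpy, 61.5 as a free energy (harmonic, 1 atm), 59.7 as a free energy (low modes after Grimme, 1 M).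

Now the second reaction. The alkene partner is `C[CH:11]=[C:5](O)O`. C11 bears a methyl group and one hydrogen, and it is doubly bonded to C5. C5 carries two hydroxyl groups. The other partner is `C=[CH:8][O:4]N`. O4 holds a vinyl group through C8, and its other bond goes to an amino group. Neither partner has a ring as drawn.

I go through the changes the same way. C11-C8 forms, a new carbon-carbon bond. C5-O4 forms as well. C8-O4 breaks. C5-C11 drops to a single bond. Two bonds form, one breaks, and one changes its order. The vinyl group has moved from oxygen to carbon, and O4 has moved to the carbon with the hydroxyl groups.

Round the reacting atoms again: C11 to C8, C8 to O4, O4 to C5, C5 back to C11. The computed transition state has them in a ring of four atoms.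

At the end C11 holds four groups: the methyl group, one hydrogen, C5 and the vinyl group through C8. C5 has four single bonds, to C11, to O4 and to the two hydroxyl oxygens. The amino group is still on O4. The double bond of the vinyl group stands on both sides of the drawing.

The second reaction's barrier in kcal/mol: electronic energy 54.5; with zero-point energy 55.1; enthalpy 54.1; free energy (harmonic, 1 atm) 68.5; free energy (low modes after Grimme, 1 M) 66.8. Moving the standard state from 1 atm to 1 M lowers both free-energy barriers by 1.9 kcal/mol at 298.15 K (RT ln 24.46): in each reaction two molecules become one saddle point. Apart from the standard state, the last step moves the first reaction's barrier by about +0.1 and the second's by about +0.1 kcal/mol: the low modes' treatment after Grimme.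

I lay the drawings next to each other now. The imine and the cyclopropene build a new carbon-carbon bond at C6-C1. The alkene and the vinyl partner build one too, at C11-C8. A three-membered ring opens on one side of the comparison, and the other side has no drawn ring to open. Nitrogen appears in both. In the imine it is a reacting atom, N2. In the other pairing the amino group rides along on O4. The carboxylic acid group comes through unchanged, and so do the two hydroxyl groups. Both products are open chains.

Looking at the two drawings side by side, in the first reaction a hydrogen is among the atoms whose bonds form or break, in the second reaction none is; both start from two molecules and end as one; the two are paired because their electronic barriers lie within 5.0 kcal/mol, their heavy atoms within three, they share no molecule and are not of one class. The second reaction's barrier is the higher in both: by 4.5 kcal/mol in electronic energy and by 7.1 kcal/mol in free energy (low modes after Grimme, 1 M), a gap wider by 2.6 kcal/mol. Step by step, the first reaction's barrier less the second's changes by -1.1 with zero-point energy, by 0.0 on the way to enthalpy, by -1.4 on the way to free energy and by -0.1 kcal/mol in the last step; a plus raises the first reaction's barrier against the second's. The largest of the four parts is that of the step to free energy; in 42 of every 100 pairs of this kind (a hydrogen at the changing bonds in one reaction alone; both from two molecules to one) chosen as this one is, computed alike, in which one step leads at all, the same step leads. From enthalpy to free energy (harmonic, 1 atm) the second reaction's barrier shifts by +14.4 and the first reaction's by +13.0 kcal/mol; 1.4 kcal/mol lies between the two steps, and the higher one is the second reaction's. The first reaction: translation +10.5, rotation +4.9, vibrations -2.4 kcal/mol: together the step of +13.0 kcal/mol from enthalpy to free energy (harmonic, 1 atm). The second reaction's step from enthalpy to free energy (harmonic, 1 atm), +14.4 kcal/mol, by its parts: +10.9 from translation, +5.9 from rotation, -2.4 kcal/mol from vibrations. 1.4 kcal/mol of what lies between the two steps comes from the motion of whole molecules (translation and rotation); in the vibrations the two steps differ by 0.5 kcal/mol or less; in 82 of 100 pairs of this kind in which this step leads the larger of the two differences comes from the motion of whole molecules. The zero-point step is the lower where a hydrogen is among the atoms whose bonds form or break, as in 67 of 100 pairs of this kind; here every pair of the kind is counted, whichever step leads, and only the two zero-point steps are compared.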